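Notes to self on the cyano-substituted cyclopentadiene plus acrylonitrile step. The forecaster could see the two drawn reactants, the drawn product, the list of bonds that change, the method and the medium. It saw no geometry, no energy and no bond order. Everything in its forecast had to come out of the drawings.

What the drawings show: partner A is `N#C[C:4]1=[CH:2][CH:9]=[CH:7]C1`, which bears C2, C4, C7 and C9, and partner B is `[CH2:6]=[CH:8]C#N`, which bears C6 and C8. The full labelled reaction is `N#C[C:4]1=[CH:2][CH:9]=[CH:7]C1.N#C[CH:8]=[CH2:6]>>N#C[C@:4]12C[C@H:7]([CH:9]=[CH:2]1)[CH2:6][C@@H:8]2C#N`. Partner A is a five-membered ring with a cyano group on C4. In partner B the cyano group stands on C8, and C6 is a plain methylene end. Two bonds form, C4-C8 and C7-C6. Going by the drawn structures, C4-C2, C9-C7 and C8-C6 each drop to a single bond, and C2-C9 rises to a double bond. The reacting atoms form a ring of six atoms at the saddle point, and this is the endo path.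

Now the forecast. The forecaster reasoned that a cyano group on each partner should spoil the usual pairing of a donor diene with an acceptor alkene. It expected the barrier to lie above that of the plain parent diene with the same alkene. It also thought that the rigid, preorganised ring would keep the cost moderate. On the lengths, the forecaster argued that C4-C8 joins two carbons that each carry a cyano group, so that bond should be the long one at the saddle point. The forecaster thought that C7-C6 joins two unsubstituted carbons, so it should be the short one. The forecaster judged that both distances would stay above a single bond and that the reaction would release considerable energy, so the saddle point should come early on the path.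

On to the calculation, geometry first. The optimised saddle point has C4-C8 at 2.44 Å at the transition state. For that distance, the forecast of 2.48 Å for C4-C8 was 0.04 Å too long, which counts as a hit. The other new bond shows up as C7-C6 at 2.04 Å. The forecast of 2.12 Å for C7-C6 was 0.08 Å too long, which counts as a hit. For reference, the finished bicycle has C4-C8 at 1.59 Å at the product end of the path and C7-C6 at 1.56 Å. The saddle point carries a single imaginary frequency of 492i cm-1, and within that mode C7-C6 makes up 77% of the stretching of the two forming bonds in the imaginary mode.

Energy next, and the convention needs fixing once: unless something else is named, an energy here is an electronic energy at ωB97M-V/def2-TZVP on geometries from B3LYP-D3(BJ)/def2-SVP in the gas phase, and a barrier is counted from the separated molecules. At the geometry method itself the climb is a barrier in electronic energy above the separated molecules at B3LYP-D3(BJ)/def2-SVP in the gas phase that comes to 11.0 kcal/mol. The split of that number is worth keeping: the 17.2 kcal/mol of electronic energy to distort partner A, the 10.0 kcal/mol of electronic energy to distort partner B and the electronic interaction energy of -16.2 kcal/mol between them add up to the barrier of 11.0 kcal/mol in electronic energy above the separated molecules at B3LYP-D3(BJ)/def2-SVP in the gas phase. The overall step comes with a reaction energy in electronic energy between the separate, relaxed molecules of the two sides at ωB97M-V/def2-TZVP//B3LYP-D3(BJ)/def2-SVP in the gas phase that comes to -27.0 kcal/mol. The number to remember for this case is a barrier in electronic energy above the separated molecules at ωB97M-V/def2-TZVP//B3LYP-D3(BJ)/def2-SVP in the gas phase that comes to 16.3 kcal/mol. Set against it, the blind forecast of 20.0 kcal/mol for the barrier in electronic energy above the separated molecules at ωB97M-V/def2-TZVP//B3LYP-D3(BJ)/def2-SVP in the gas phase was 3.7 kcal/mol too high.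

Finally, how far along the saddle point sits. A definition to note: bond orders are Wiberg bond orders in the IAO basis and charges are IAO charges, at B3LYP-D3(BJ)/def2-SVP. Bond by bond, C4-C8 has made 28% of its change in bond order at the transition state, and C7-C6 has made 50% of its change in bond order. Averaging, on average the two forming bonds stand at 39% of their change in bond order. The calculation also reports a synchronicity of 0.72 at the transition state. As to position on the path, the blind forecast that the transition state would be early holds: this is an early transition state.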